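`C[C:1]1=[C:4](C(=O)C(F)(F)F)[C@@H:6]2CC[C@H:8]1[C:7]2=[O:2]>>C[C:1]1=[CH:8]CC[CH:6]=[C:4]1C(=O)C(F)(F)F.[C-:7]#[O+:2]`

`C[C:1]1=[C:4](c2cccc(F)c2)[C@@H:6]2CC[C@H:8]1[C:7]2=[O:2]>>C[C:1]1=[CH:8]CC[CH:6]=[C:4]1c1cccc(F)c1.[C-:7]#[O+:2]`

Each of the two reactions drawn here, read from left to right, is a cheletropic loss of carbon monoxide from a cyclic ketone to a diene.

The single change between the two structures is the group on C4: trifluoroacetyl in the trifluoroacetyl member, 3-fluorophenyl in the 3-fluorophenyl member. Everything else is drawn alike. Each reactant is a bridged bicyclic ketone with seven ring carbons. C1 carries a methyl group and is double-bonded to C4. C6 and C8 are the bridgeheads, linked on one side through C4 and C1, on another through two methylene carbons, and on the third through the carbonyl carbon C7, which bears O2. Note to self: the six-membered ring is C1, C4, C6, the two methylenes and C8, with C7 spanning it.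

In both members C6-C7 breaks and C8-C7 breaks, and no new bond joins atoms that were apart. C6-C4 rises to a double bond, C1-C8 rises to a double bond, and C4-C1 drops to a single bond.

Where the varied group sits: on C4, an atom that keeps its three neighbours and stands directly beside C6, one end of a breaking bond.

Products: C7 leaves with O2 as carbon monoxide, drawn with a triple bond and a formal charge on each atom. The other product is a cyclohexadiene, a six-membered ring that keeps the methyl group on C1 and the varied group on C4.

The zero of both barriers is the reactant at its lowest located minimum; gaps of 1.0 kcal/mol or less are left uncalled; the geometries come from B3LYP-D3(BJ)/def2-SVP for both levels; every barrier below is an electronic energy in the gas phase.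

At M06-2X/def2-TZVP one finds a barrier of 35.1 kcal/mol for the trifluoroacetyl member and of 37.0 kcal/mol for the 3-fluorophenyl member, a gap of 1.9 kcal/mol with the trifluoroacetyl member as the lower.

The trifluoroacetyl member's barrier stands at 38.3 kcal/mol and the 3-fluorophenyl member's at 39.3 kcal/mol at ωB97M-V/def2-TZVP, a gap of 1.0 kcal/mol: too close to call.

The change from M06-2X/def2-TZVP to ωB97M-V/def2-TZVP moves the trifluoroacetyl member's barrier by +3.2 kcal/mol and the 3-fluorophenyl member's by +2.3 kcal/mol; taken as the 3-fluorophenyl member's barrier less the trifluoroacetyl member's, the gap is +1.9 kcal/mol at M06-2X/def2-TZVP and +1.0 kcal/mol at ωB97M-V/def2-TZVP, a move of 0.9 kcal/mol.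

With 320 pairs of 264 reactions of this class counted, the same change of level moves a barrier by 2.4 kcal/mol in the median and a pair's gap by 0.2 kcal/mol, sizes without sign; eight of ten gaps move by 0.4 kcal/mol or less; counted over the 144 pairs whose gap is called at M06-2X/def2-TZVP: the same order at ωB97M-V/def2-TZVP in 123, the other order in none, too close to call in 21; the count takes in this pair too.

Turning to a further pair of the class, carry the gap over from M06-2X/def2-TZVP to ωB97M-V/def2-TZVP unchanged and allow 0.4 kcal/mol, which covers eight cases of ten; the barriers themselves move at least twice as far: 2.4 kcal/mol in the median against 0.2 kcal/mol; these numbers leave aside how near either level comes to the truth.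

Worked on this pair: a move of 0.9 kcal/mol, beyond the allowance of 0.4 kcal/mol; the pair's order, called at M06-2X/def2-TZVP, comes too close to call at ωB97M-V/def2-TZVP.

How often such an estimate holds was counted on some computed cases of the class; for further cases it may hold less often.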